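In `CO[C:9](=[O:6])[CH-:4][N+:3]#[C:5]c1c(F)c(F)c(F)c(F)c1F>>CO[c:9]1[o:6][c:5](-c2c(F)c(F)c(F)c(F)c2F)[n:3][cH:4]1`, the pentafluorophenyl ring stands on C5, which is joined to N3 by a triple bond, and the methoxy group stands on C9, which also carries O6 as a carbonyl oxygen. C4 links N3 to C9 and bears one hydrogen and the formal negative charge, while N3 bears the formal positive charge. O6 and C5 therefore stand at the two ends of a chain of five atoms.

As drawn, from left to right, this step is a ring closure of a C-acyl nitrile ylide to an oxazole.

C5-O6 forms and closes that chain into a five-membered ring, with the methoxy group on C9 and the pentafluorophenyl ring on C5. As drawn, C9-O6 drops to a single bond, N3-C5 drops from a triple to a double bond and C4-C9 rises to a double bond.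

What remains open can be put as questions. How high is the barrier to this ring closure, and how far does that number differ from level to level? What energy separates the two ends of the path at each level? The saddle point and the minima on both sides were optimised at B3LYP-D3(BJ)/def2-SVP, and every other level named here is a set of single points on those structures. As the convention for what comes, the level is B3LYP-D3(BJ)/def2-SVP in the gas phase, the energies are given in electronic energy and a barrier is counted from the minimum at the reactant end of the path, unless something else is named.

The shifts come before the barriers themselves. The opening case is B3LYP/6-31G(d). In the calculation, in electronic energy in the gas phase, the change from B3LYP-D3(BJ)/def2-SVP to B3LYP/6-31G(d)//B3LYP-D3(BJ)/def2-SVP moves the barrier, counted from the minimum at the reactant end of the path, by 0.0 kcal/mol: the two values count as about the same. The next case is PBE0-D3(BJ)/def2-TZVP, with another functional and another basis set. For these single points, in electronic energy in the gas phase, the change from B3LYP-D3(BJ)/def2-SVP to PBE0-D3(BJ)/def2-TZVP//B3LYP-D3(BJ)/def2-SVP moves the barrier, counted from the minimum at the reactant end of the path, by 0.5 kcal/mol: the two values count as about the same. The series closes with ωB97X-D/def2-TZVP. Here, in electronic energy in the gas phase, the change from B3LYP-D3(BJ)/def2-SVP to ωB97X-D/def2-TZVP//B3LYP-D3(BJ)/def2-SVP moves the barrier, counted from the minimum at the reactant end of the path, by 0.6 kcal/mol: the two values count as about the same.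

Now the barriers, beginning at the geometry's own level. Forming C5-O6 takes a barrier of 8.0 kcal/mol at B3LYP-D3(BJ)/def2-SVP in the gas phase, in electronic energy, above the minimum at the reactant end of the path. The first set of single points yields a barrier of 8.0 kcal/mol at B3LYP/6-31G(d)//B3LYP-D3(BJ)/def2-SVP in the gas phase, in electronic energy, above the minimum at the reactant end of the path. The calculation then returns a barrier of 9.0 kcal/mol at M06-2X/6-31G(d)//B3LYP-D3(BJ)/def2-SVP in the gas phase, in electronic energy, above the minimum at the reactant end of the path. The series continues with a barrier of 7.5 kcal/mol at PBE0-D3(BJ)/def2-TZVP//B3LYP-D3(BJ)/def2-SVP in the gas phase, in electronic energy, above the minimum at the reactant end of the path. It closes with a barrier of 8.6 kcal/mol at ωB97X-D/def2-TZVP//B3LYP-D3(BJ)/def2-SVP in the gas phase, in electronic energy, above the minimum at the reactant end of the path.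

The two ends of the path remain to be compared, in the order used for the barriers. The passage from `COC(=O)[CH-][N+]#Cc1c(F)c(F)c(F)c(F)c1F` to `COc1cnc(-c2c(F)c(F)c(F)c(F)c2F)o1` carries a -20.5 kcal/mol reaction energy at B3LYP-D3(BJ)/def2-SVP in the gas phase, in electronic energy, between the minima at the two ends of the path. The first set of single points assigns the step a -20.7 kcal/mol reaction energy at B3LYP/6-31G(d)//B3LYP-D3(BJ)/def2-SVP in the gas phase, in electronic energy, between the minima at the two ends of the path. Next stands a -29.3 kcal/mol reaction energy at M06-2X/6-31G(d)//B3LYP-D3(BJ)/def2-SVP in the gas phase, in electronic energy, between the minima at the two ends of the path. The series goes on with a -24.8 kcal/mol reaction energy at PBE0-D3(BJ)/def2-TZVP//B3LYP-D3(BJ)/def2-SVP in the gas phase, in electronic energy, between the minima at the two ends of the path. Its closing entry is a -23.9 kcal/mol reaction energy at ωB97X-D/def2-TZVP//B3LYP-D3(BJ)/def2-SVP in the gas phase, in electronic energy, between the minima at the two ends of the path.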